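`C/[N:1]=[C:8](\c1ccc(C#N)cc1)[O:2][c:4]1ccccc1>>C[N:1]([C:8](c1ccc(C#N)cc1)=[O:2])[c:4]1ccccc1`

`C/[N:1]=[C:8](\C(F)(F)F)[O:2][c:4]1ccccc1>>C[N:1]([C:8](C(F)(F)F)=[O:2])[c:4]1ccccc1`

As drawn, from left to right, either reaction is a Chapman rearrangement.

The 4-cyanophenyl member and the trifluoromethyl member share one reacting core. A methyl group sits on N1, N1 is double-bonded to C8, C8 is single-bonded to O2, and O2 carries a phenyl ring through its ring carbon C4. Each starting molecule is an aryl imidate. The bond changes are the same in both reactions: C4-N1 forms and C4-O2 breaks. The phenyl ring ends up on N1 in place of O2. Around C8 the drawing changes as well: C8-N1 drops to a single bond and O2-C8 rises to a double bond.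

The one group that differs is the third substituent on C8. In the 4-cyanophenyl member it is a benzene ring joined to C8 through one ring carbon, with a cyano group on the opposite ring carbon. In the trifluoromethyl member it is a carbon bearing three fluorines. Either way the group stands directly on C8, an atom bonded to both N1 and O2, and C8 keeps its three neighbours. The group's own bond to C8 stays as drawn.

The products are amides. N1 carries the methyl group, the phenyl ring and the carbonyl carbon C8, and C8 keeps the 4-cyanophenyl group in the one member and the trifluoromethyl group in the other.

One set of geometries, from the gas phase, serves both media; the zero of both barriers is the reactant at its lowest located minimum; the numbers compared are electronic energies at B3LYP-D3(BJ)/def2-SVP; which barrier is the lower is said only for gaps over 1.0 kcal/mol.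

The 4-cyanophenyl member's barrier stands at 40.5 kcal/mol and the trifluoromethyl member's at 43.7 kcal/mol in the gas phase: the two lie 3.2 kcal/mol apart, and the 4-cyanophenyl member has the lower barrier.

In a conductor-like polarizable continuum model of acetonitrile the barrier is 39.1 kcal/mol for the 4-cyanophenyl member and 41.8 kcal/mol for the trifluoromethyl member; the 4-cyanophenyl member's is the lower by 2.7 kcal/mol.

Going from the gas phase to the conductor-like model of acetonitrile, the barrier of the 4-cyanophenyl member moves by -1.4 kcal/mol, that of the trifluoromethyl member by -1.9 kcal/mol; the trifluoromethyl member's barrier less the 4-cyanophenyl member's makes a gap of +3.2 kcal/mol before the change and of +2.7 kcal/mol after, a move of 0.5 kcal/mol.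

Taking the counted pairs of the class together, 178 pairs of 132 reactions, barriers move by 2.1 kcal/mol in the median, gaps by 0.7 kcal/mol, each taken without its sign; in eight of ten pairs the gap moves by 1.6 kcal/mol at most; counted over the 99 pairs whose gap is called in the gas phase: the same order in the conductor-like model of acetonitrile in 77, the other order in none, too close to call in 22; this pair is among those counted.

With a further pair of the class in view, the gap in the gas phase carries over to the conductor-like model of acetonitrile as it is, within 1.6 kcal/mol in eight cases of ten; against a gap's 0.7 kcal/mol, a barrier's own median move is 2.1 kcal/mol: twice as much or more; these numbers leave aside how near the continuum model comes to the truth.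

This pair's own move of the gap, 0.5 kcal/mol, lies within the 1.6 kcal/mol that covers eight cases of ten; the pair's order holds: the 4-cyanophenyl member has the lower barrier in the gas phase and in the conductor-like model of acetonitrile.

How often such an estimate holds was counted on some computed cases of the class; for further cases it may hold less often.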